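Which bonds have to be made and broken in `CCC(=O)[C:4]1=[CH:9][CH:8]=[CH:7][C@@:6]1(C)[CH:1]=O>>CCC(=O)[C@:4]1([CH:1]=O)[CH:9]=[CH:8][CH:7]=[C:6]1C`? The step drawn here, read from left to right, is a [1,5]-sigmatropic shift of an acyl group around a cyclopentadiene ring. C1-C4 forms and C1-C6 breaks: one bond is made, one bond is broken, and C1 is the atom common to the two.

What is the reactant? It is a cyclopentadiene, a five-membered carbon ring of C4, C9, C8, C7 and C6. Its two drawn double bonds lie between C4 and C9 and between C8 and C7. C7, C8 and C9 each carry one hydrogen.

What sits at the reacting atoms? C6 is the one saturated ring atom and a stereocentre. It bears a methyl group and the formyl group, whose carbon is C1, with its hydrogen and its doubly bonded oxygen. C4 is a ring carbon of the diene and bears a propanoyl group, attached through the ketone carbon. C4 and C6 are direct neighbours in the ring, so C1 changes its ring partner between adjacent atoms.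

What becomes of the ring's bonds? C4-C9 drops to a single bond, and C8-C7 drops to a single bond. C9-C8 rises to a double bond, and C6-C7 rises to a double bond.

What is new in the product? C4 is now the saturated ring atom and the stereocentre, and it bears the propanoyl and formyl groups side by side. C6 is now a doubly bonded ring carbon, with the methyl group as its one substituent.

Barriers from the reactant at its lowest located minimum, in electronic energy, in the gas phase, on geometries optimised at B3LYP-D3(BJ)/def2-SVP. 16.0 kcal/mol at B3LYP/def2-SVP, 16.0 kcal/mol at B3LYP-D3(BJ)/def2-SVP: this step's barrier moves by 0.0 kcal/mol between the two. Its class, 136 steps computed alike, has a median of +0.4 kcal/mol for that change, with eight of ten from -0.3 kcal/mol to +1.2 kcal/mol: this step lies inside that span. The class's median move, +0.4 kcal/mol, is small: what counts on a next step of this class computed alike is the allowance: the barrier at B3LYP/def2-SVP with the median added came within 0.8 kcal/mol of the barrier at B3LYP-D3(BJ)/def2-SVP in eight of ten or more of these steps. For this step the sum is 16.4 kcal/mol and the barrier at B3LYP-D3(BJ)/def2-SVP 16.0 kcal/mol: 0.4 kcal/mol apart, within the allowance; with nothing added the two barriers lie 0.0 kcal/mol apart; this step is itself among the 136 steps counted.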